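Which bonds change in the step `CCC[CH2:7][C:6](=O)[CH:4]=[N+:2]=[N-:9]>>CCC[CH2:7][CH:4]=[C:6]=O.[N:2]#[N:9]`, what sits at the reacting atoms, and how high is its barrier?

C7-C4 has to be made, and C7-C6 and C4-N2 have to be broken. As drawn, from left to right, this step is a Wolff rearrangement.

The reactant is an open-chain diazo ketone. C6 is its carbonyl carbon: it carries the oxygen by a double bond and has two carbon neighbours, C7 and C4. C7 is a methylene carbon, bearing two hydrogens and a propyl chain. C4 is the diazo carbon: it bears one hydrogen and is double-bonded to N2. N2 carries the formal positive charge and is double-bonded to the terminal N9, which carries the formal negative charge.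

One molecule of reactant gives two molecules of product, a ketene and dinitrogen. One bond forms and two bonds break. C7 changes its partner: C7-C6 breaks and C7-C4 forms, which moves the alkyl chain from the carbonyl carbon onto its neighbour. C4-N2 breaks, and the two nitrogen atoms separate from the carbon skeleton as a neutral molecule. Two other bonds change their order as drawn: C6-C4 rises to a double bond, and N2-N9 rises to a triple bond. The carbon-oxygen double bond stands on both sides of the arrow. In the ketene, C4 bears its hydrogen, the alkyl chain through C7, and the new double bond to C6, while C6 bears two double bonds, one to C4 and one to oxygen, and no formal charge remains.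

The geometries come from B3LYP-D3(BJ)/def2-SVP; the barriers, electronic energies in the gas phase, count from the reactant at its lowest located minimum. From B3LYP-D3(BJ)/def2-SVP to B3LYP-D3(BJ)/def2-TZVP this step's barrier goes from 43.9 kcal/mol to 38.0 kcal/mol: by -5.9 kcal/mol. Over 97 steps of the class, computed alike, that change has a median of -5.7 kcal/mol; its middle eight tenths run from -6.3 kcal/mol to -4.9 kcal/mol: this step lies inside that span. In eight of ten or more of these steps the class's median, added to the barrier at B3LYP-D3(BJ)/def2-SVP, gave the barrier at B3LYP-D3(BJ)/def2-TZVP to within 0.8 kcal/mol: on a next step of the class computed alike allow for that much. Tried on this step: 38.2 kcal/mol expected, 38.0 kcal/mol found at B3LYP-D3(BJ)/def2-TZVP: off by 0.2 kcal/mol, inside the allowance.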